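The step is drawn as `N#CC[N:6]=[N+:2]=[N-:5].CCC[C:8]#[C:1]C>>CCC[c:8]1[n:6](CC#N)[n:2][n:5][c:1]1C`. On the left, N6 is the nitrogen of the azide that carries a substituent: a methylene group, which in turn bears the cyano group. N5 is the terminal nitrogen, with a formal negative charge as drawn and no substituent, and N2 between them carries the formal positive charge. In the alkyne, C8 bears a propyl chain and C1 a methyl group, and neither carbon carries a hydrogen. Two bonds form, N6-C8 and N5-C1. C8-C1, drawn as a triple bond on the left, is a ring bond on the right. The drawn product holds a five-membered ring, in which the propyl chain and the cyanomethyl substituent stand on the neighbouring atoms C8 and N6, while the methyl group on C1 stands next to N5.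

The step drawn here, read from left to right, is a 1,3-dipolar cycloaddition of an azide to an alkyne.

The saddle point of this step and the minima on both sides were optimised at B3LYP-D3(BJ)/def2-SVP. The two other levels, M06-2X/6-31G(d) and ωB97X-D/6-311+G(d,p), are single points on those geometries. How high is the barrier at the level of the optimisation? What does each single-point level give for this saddle point? And how far does each of those numbers stand from the first?

Here the level is B3LYP-D3(BJ)/def2-SVP in the gas phase, energies are told in electronic energy and a barrier is measured from the separated molecules, save where something else is named. For the saddle point, the optimisation level yields a barrier of 14.0 kcal/mol in electronic energy above the separated molecules at B3LYP-D3(BJ)/def2-SVP in the gas phase. The first single point gives a barrier of 18.2 kcal/mol in electronic energy above the separated molecules at M06-2X/6-31G(d)//B3LYP-D3(BJ)/def2-SVP in the gas phase. The second single point comes out with a barrier of 19.2 kcal/mol in electronic energy above the separated molecules at ωB97X-D/6-311+G(d,p)//B3LYP-D3(BJ)/def2-SVP in the gas phase.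

Now the two ends of the step: the separate azide and alkyne on one side, the ring product on the other. The optimisation level assigns the step a reaction energy of -73.7 kcal/mol in electronic energy between the separate, relaxed molecules of the two sides at B3LYP-D3(BJ)/def2-SVP in the gas phase. From the first single point comes a reaction energy of -78.1 kcal/mol in electronic energy between the separate, relaxed molecules of the two sides at M06-2X/6-31G(d)//B3LYP-D3(BJ)/def2-SVP in the gas phase. The second single point yields a reaction energy of -75.4 kcal/mol in electronic energy between the separate, relaxed molecules of the two sides at ωB97X-D/6-311+G(d,p)//B3LYP-D3(BJ)/def2-SVP in the gas phase.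

There remains the distance of each single-point barrier from that of the optimisation level, taken in the same sequence. With B3LYP-D3(BJ)/def2-SVP as the reference, M06-2X/6-31G(d)//B3LYP-D3(BJ)/def2-SVP gives a barrier, counted from the separated molecules, that is 4.2 kcal/mol higher, in electronic energy in the gas phase. The remaining single point takes its place beside it. With B3LYP-D3(BJ)/def2-SVP as the reference, ωB97X-D/6-311+G(d,p)//B3LYP-D3(BJ)/def2-SVP gives a barrier, counted from the separated molecules, that is 5.2 kcal/mol higher, in electronic energy in the gas phase.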